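What did the forecaster have in front of it? It had the drawn structures, the list of bonds that change, the level and the medium, and the questions to be answered. It had no energy, no length and no bond order from the calculation. The reaction is `CC(C)[N:3]=[N+:7]=[N-:8].C[C:6]([N+](=O)[O-])=[CH2:9]>>CC(C)[N:3]1[N:7]=[N:8][CH2:9][C@:6]1(C)[N+](=O)[O-]`, and partner A is `CC(C)[N:3]=[N+:7]=[N-:8]`, which bears N3, N7 and N8, and partner B is `[CH2:9]=[C:6](C)[N+](=O)[O-]`, which bears C6 and C9. Two bonds form, N3-C6 and N8-C9, and the product `CC(C)[N:3]1[N:7]=[N:8][CH2:9][C@:6]1(C)[N+](=O)[O-]` holds a ring of five atoms as drawn. N3 bears the isopropyl group. C6 bears a methyl group and the nitro group. C9 is a methylene end.

Which of the two new contacts would be the tighter one at the saddle point? The forecaster reasoned that the nitro group pulls electron density out of the alkene, and that C9 should therefore be the carbon open to attack. It mistook N8 for the nucleophilic end of the azide, which is in fact the substituted nitrogen, N3. The forecaster expected the N8-C9 contact to be the closer of the two. It reasoned that N3 and C6 both carry substituents, so that their contact should be the longer one. In the forecaster's view, N3-C6 would have to wait until negative character had built up at C6 beside the nitro group.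

How high would the climb be? The forecaster reasoned that the nitro group should help the addition. It thought that a quaternary centre at C6 would count against it. It argued that two partners locked into one ring should pay in free energy, and that counting from the complex would remove part of that cost.

Where along the way would the saddle point lie? The forecaster pictured one bond along and the other still long. It judged that the alkene would have given up double-bond character while the ring would still be open. It concluded that the transition state should be central.

Now to the optimised saddle point, where the reacting atoms form a ring of five atoms. The contact between the substituted nitrogen and the substituted carbon comes out as an N3-C6 distance of 2.15 Å at the transition state. The forecast of 2.35 Å for N3-C6 was 0.20 Å too long.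

The other contact joins the end of the azide to the methylene carbon. Here the geometry has an N8-C9 distance of 2.02 Å. On this second distance, the forecast of 2.05 Å for N8-C9 was 0.03 Å too long, which counts as a hit.

How do the two lengths stand beside each other? In the computed structure N8-C9 at the transition state, 2.02 Å, is shorter than N3-C6, 2.15 Å.

What does the climb cost? A convention is needed before any energy is named: energies are given in free energy (low modes after Grimme, 1 M) at ωB97M-V/def2-TZVP//B3LYP-D3(BJ)/def2-SVP in the gas phase, unless something else is named, and a barrier is counted from the complex of the two partners. A look at the two partners taken apart comes before the free energy. For the pieces of the electronic barrier, the 23.1 kcal/mol of electronic energy to distort partner A, the 9.4 kcal/mol of electronic energy to distort partner B and the electronic interaction energy of -23.2 kcal/mol between them add up to the barrier of 9.3 kcal/mol in electronic energy above the separated molecules at B3LYP-D3(BJ)/def2-SVP in the gas phase. The free energy follows, and the calculation finds a 24.6 kcal/mol barrier in free energy (low modes after Grimme, 1 M) above the complex of the two partners at ωB97M-V/def2-TZVP//B3LYP-D3(BJ)/def2-SVP in the gas phase. Regarding that height, the blind forecast of 22.5 kcal/mol for the barrier in free energy (low modes after Grimme, 1 M) above the complex of the two partners at ωB97M-V/def2-TZVP//B3LYP-D3(BJ)/def2-SVP in the gas phase was 2.1 kcal/mol too low.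

How far have the bonds come at the top of the climb? One note on the measure: the bond orders are of Wiberg's kind, in the IAO basis and the charges are IAO charges, at B3LYP-D3(BJ)/def2-SVP. For the bond at the methylene end, N8-C9 stands at 44% of its change in bond order at the transition state. For its partner, N3-C6 stands at 31% of its change in bond order. Over both, the two forming bonds have made 37% of their change in bond order on average. The course of the path is also settled, for along the path the bonds change in one stage. As to the place of the saddle point on that path, the blind forecast that the transition state would be central does not hold: the saddle point is early.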